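Let us begin with what our forecaster could see: the structures of the two partners, the bonds that change, the level and the medium. What it could not see is any number from the calculation. We stand where it stood, so we put the reaction on the board: `COC[NH2+:5][BH3-:3].COC(=O)C[N:7]=[CH2:8]>>COC[NH:5][BH2:3].COC(=O)C[NH:7][CH3:8]`.

The step drawn here, read from left to right, is a transfer of two hydrogens from an amine borane to an imine.

Partner A is `[BH3-:3][NH2+:5]COC`, which bears H3, B3, N5 and H5, and partner B is `[CH2:8]=[N:7]CC(=O)OC`, which bears N7 and C8.

Let us read the drawing slowly. N5 bears the methoxymethyl group, and B3 sits directly on N5. In partner B, C8 is a methylene end joined to N7 by a double bond, and N7 carries a methylene that leads to the ester group. The H5-N7 and H3-C8 bonds form, the H5-N5 and B3-H3 bonds break, and C8-N7 drops to a single bond.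

Now we follow the forecaster's thinking. The forecaster reasoned that the step should run strongly downhill. It reasoned that this driving force would push the transition state toward the reactant side. The forecaster thought that C8 would be open and highly electrophilic, so that hydride delivery to it should be easy. The forecaster argued that the ester group would lower the basicity of N7. It inferred that the proton transfer to N7 should trail the hydride transfer to C8. The forecaster assumed that the methoxymethyl group would make H5 more acidic. From all this, one would expect H3-C8 to be fairly well developed at the transition state and H5-N7 to stay the longer of the two forming bonds. The forecaster judged that the open carbon, the activated partner A and the driving force should all ease the barrier from the complex. It concluded that the transition state should be early.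

Now we open the calculation and go to the saddle point, which carries a single imaginary frequency of 1199i cm-1. The path has a single stage. In the motion across the saddle, H5-N7 makes up 37% of the stretching of the four forming and breaking bonds in the imaginary mode, and H5-N5 makes up 34% of the stretching of the four forming and breaking bonds in the imaginary mode. On the other hydrogen, H3-C8 makes up 19% of the stretching of the four forming and breaking bonds in the imaginary mode, and B3-H3 makes up 10% of the stretching of the four forming and breaking bonds in the imaginary mode.

We take the forming bonds in turn. The optimised structure has H5-N7 measuring 1.40 Å at the transition state. The forecast of 1.60 Å for H5-N7 came out 0.20 Å too long. Over on the carbon side, the calculation has H3-C8 measuring 1.42 Å. The forecast of 1.50 Å for H3-C8 came out 0.08 Å too long, which counts as a hit. For scale, the path ends with H5-N7 measuring 1.02 Å at the product end of the path and H3-C8 measuring 1.11 Å.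

The bonds that break need both ends of the picture. On the nitrogen side of partner A we compare H5-N5 measuring 1.04 Å at the reactant end of the path with H5-N5 measuring 1.22 Å at the transition state. On the boron side we compare B3-H3 measuring 1.23 Å at the reactant end of the path with B3-H3 measuring 1.38 Å at the transition state.

Lengths alone leave us short of electrons, so we turn to another measure, where bond orders are Wiberg bond orders in the IAO basis and charges are IAO charges, at B3LYP-D3(BJ)/def2-SVP. The bond order of H5-N7 at the transition state, 0.37, and that of H3-C8, 0.41, are about the same. The bond order of H5-N5 at the transition state, 0.52, and that of B3-H3, 0.52, are about the same. The framework under the moving hydrogens also deserves a look, and there we read C8-N7 with a bond order of 1.41 at the transition state and B3-N5 with a bond order of 0.93.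

How far has each bond come? For the hydrogen moving between the nitrogens, H5-N7 has covered 35% of the way to its product bond order, and H5-N5 has covered 35% of the way to its product bond order. H5-N5 and H5-N7 are about equally far along at the transition state, and along the path H5-N7 and H5-N5 change together. For the hydrogen leaving boron, H3-C8 has covered 44% of the way to its product bond order at the transition state, and B3-H3 has covered 46% of the way to its product bond order. B3-H3 and H3-C8 are about equally far along at the transition state. On average the four forming and breaking bonds stand at 40% of their change in bond order at the transition state. The blind forecast that the transition state would be early does not hold: the transition state is central.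

Where has the charge gone? At boron we set a charge of -0.36 e on B3 at the reactant end of the path beside a charge of -0.19 e on B3 at the transition state. At the imine nitrogen we set a charge of -0.24 e on N7 at the reactant end of the path beside a charge of -0.39 e on N7 at the transition state. Between the partners, partner A has given up 0.15 e of charge at the transition state, and partner B has taken up 0.15 e of charge at the transition state.

We come to the energies now. Unless the sentence names something else, read every energy as free energy (harmonic, 1 M) at B3LYP-D3(BJ)/def2-TZVP on geometries from B3LYP-D3(BJ)/def2-SVP in the gas phase and every barrier as measured from the complex of the two partners. For the whole step, the calculation gives a reaction energy that comes to -22.2 kcal/mol in free energy (harmonic, 1 M) between the minima at the two ends of the path at B3LYP-D3(BJ)/def2-TZVP//B3LYP-D3(BJ)/def2-SVP in the gas phase. The height of the saddle point comes out as a barrier that comes to 19.1 kcal/mol in free energy (harmonic, 1 M) above the complex of the two partners at B3LYP-D3(BJ)/def2-TZVP//B3LYP-D3(BJ)/def2-SVP in the gas phase. The blind forecast of 15.0 kcal/mol for the barrier in free energy (harmonic, 1 M) above the complex of the two partners at B3LYP-D3(BJ)/def2-TZVP//B3LYP-D3(BJ)/def2-SVP in the gas phase came out 4.1 kcal/mol too low.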